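The 4-fluorophenyl member: `Fc1ccc(/[CH:7]=[S+:8]/[O-:2])cc1.CS[CH:5]=[CH2:4]>>CS[C@@H:5]1[C@@H:7](c2ccc(F)cc2)[S:8][O:2][CH2:4]1`. The pentafluorophenyl member: `Fc1c(F)c(F)c(/[CH:7]=[S+:8]/[O-:2])c(F)c1F.CS[CH:5]=[CH2:4]>>CS[C@H:5]1[C@H:7](c2c(F)c(F)c(F)c(F)c2F)[S:8][O:2][CH2:4]1`. As drawn, from left to right, either reaction is a 1,3-dipolar cycloaddition of a sulfine (a thiocarbonyl oxide) to an alkene.

Same in both: the alkene partner, with a methylthio group on C5 and a bare methylene end at C4, and the three-atom sulfine core C7, S8, O2. In that core C7 is double-bonded to S8, which carries the formal plus charge, and O2 on S8 carries the formal minus charge. C7 also bears one hydrogen and an aromatic ring. Two bonds form in both reactions: C7-C5 and O2-C4. That joins the carbon end of the sulfine to the alkene carbon bearing the methylthio group, and the oxygen end to the methylene. No bond breaks as drawn. C7-S8 drops to a single bond, C5-C4 drops to a single bond, and the formal charges on S8 and O2 are gone. The one thing changed is the ring on C7. The 4-fluorophenyl member has a single fluorine, opposite the ring carbon joined to C7; the pentafluorophenyl member has fluorine on all five remaining ring carbons. That group sits directly on C7, an atom that gains a bond. Each product is a saturated five-membered ring running C7, S8, O2, C4, C5, with sulfur and oxygen as neighbours. C5 keeps the methylthio group, C7 keeps its fluorinated ring, and C4 is the ring's methylene.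

The numbers compared are barriers at B3LYP-D3(BJ)/def2-SVP in the gas phase; gaps of 1.0 kcal/mol or less are left uncalled; either member's barrier starts from the separated molecules; each structure is optimised at B3LYP-D3(BJ)/def2-SVP, and the harmonic frequencies are computed on it at the same level; a zero-point-corrected energy holds the electronic energy and the zero-point energy of the harmonic vibrations. Each member's transition state is the exo one; the endo paths are not compared here. In electronic energy, the 4-fluorophenyl member has a barrier of 9.3 kcal/mol and the pentafluorophenyl member one of 11.0 kcal/mol, a gap of 1.7 kcal/mol with the 4-fluorophenyl member as the lower. The 4-fluorophenyl member's barrier stands at 10.9 kcal/mol and the pentafluorophenyl member's at 12.4 kcal/mol in the zero-point-corrected energy, a gap of 1.5 kcal/mol with the 4-fluorophenyl member as the lower. Going from electronic energy to the zero-point-corrected energy, the barrier of the 4-fluorophenyl member moves by +1.6 kcal/mol, that of the pentafluorophenyl member by +1.4 kcal/mol; the pentafluorophenyl member's barrier less the 4-fluorophenyl member's makes a gap of +1.7 kcal/mol before the change and of +1.5 kcal/mol after, a move of 0.2 kcal/mol. Over 436 counted pairs, made of 356 reactions of this class, the median size of a barrier's move is 1.5 kcal/mol, that of a gap's move 0.1 kcal/mol; 0.3 kcal/mol or less is the move of eight gaps in ten; the order that is called in electronic energy, in 297 pairs, stands in the zero-point-corrected energy in 288, is turned round in none and is too close to call in 9; this pair is among those counted. With a further pair of the class in view, the gap in the zero-point-corrected energy is estimated as the gap in electronic energy, plus or minus 0.3 kcal/mol in eight cases of ten; the barriers themselves move at least twice as far: 1.5 kcal/mol in the median against 0.1 kcal/mol; the 0.3 kcal/mol comes from the spread of the gaps' moves and says nothing of the error of the harmonic treatment. This pair's gap moves by 0.2 kcal/mol, within the allowance of 0.3 kcal/mol; the pair's order holds: the 4-fluorophenyl member has the lower barrier in electronic energy and in the zero-point-corrected energy.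

How often such an estimate holds was counted on some computed cases of the class; for further cases it may hold less often.

Oxidised sulfur needs a larger basis than def2-SVP. The electronic barriers are better taken from ωB97M-V/def2-TZVP, which on the same geometries gives 21.2 kcal/mol for the 4-fluorophenyl member and 22.6 kcal/mol for the pentafluorophenyl member.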